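`[CuH:3]<-1(<-[C:1]2N(c3c(cc(C)cc3C)C)CCN2c2c(C)cc(C)cc2C)<-[CH:5]([C@H](c2ccc(c(OC)c2)OCC)OC(=O)[C@@H]2C(C)(C)[C@H]2C=C(C)C)=[CH2:4]1`

You ask what this copper complex does next. Next to the metal sit three groups: the hydrogen H3, the carbene carbon C1, and the alkene carbons C5 and C4, shown here: `[CuH:3]<-1(<-[C:1]2N(c3c(cc(C)cc3C)C)CCN2c2c(C)cc(C)cc2C)<-[CH:5]([C@H](c2ccc(c(OC)c2)OCC)OC(=O)[C@@H]2C(C)(C)[C@H]2C=C(C)C)=[CH2:4]1>>[Cu:3](<-[C:1]1N(c2c(C)cc(C)cc2C)CCN1c1c(C)cc(cc1C)C)[C@@H:5]([CH3:4])[C@@H](OC([C@@H]1C([C@H]1C=C(C)C)(C)C)=O)c1ccc(c(OC)c1)OCC`. Arrows mark atoms through which ligands lend electrons to the metal, and arrows from neighbouring carbons stand together for one side-on hold. In the starting complex Cu3 carries a dimesityl imidazolidinylidene carbene. Further out, C5 carries a carbon bearing an ethoxy-methoxy phenyl ring and the ester of a cyclopropane acid, and that cyclopropane holds two methyl groups and a methylpropenyl group, while C4 is a terminal methylene. In kind, the step is an insertion of an alkene into a copper-hydrogen bond that leaves copper on the inner carbon. As drawn, C4-H3 forms while Cu3-H3 and Cu3-C4 break. In the final form, Cu3 holds the carbene and C5, and C4 is a methyl group.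

The drawing leaves some questions open. What about the opposite placement of metal and hydrogen on the alkene? The direction of addition was set by the drawing and not found by the calculation, and the direction with Cu3 on C4 is not told here. Does the hydride go to the alkene ahead of every other group? Whether the hydride would take another group of the molecule first was not examined. The neural network potential OrbMol v2 produced geometries and energies; OrbMol v2 aims to copy ωB97M-V/def2-TZVPD, and a small network taught at that level on like steps corrected geometries and energies alike. Which spin state applies? All three points were computed with paired spins, as a singlet.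

How far has H3 travelled at the transition state, and what does the copper do meanwhile? At the start Cu3-H3 is 1.57 Å, at the transition state 1.61 Å. Cu3-C4 is 2.01 Å at the start and 2.03 Å in the transition state. C4-H3 is 1.58 Å in the transition state, and at the start C5-C4 is 1.38 Å, at the saddle point 1.45 Å. At the saddle point Cu3-C1 stands at 1.90 Å. No bond lengths are given for the end, as too few were checked.

And what does the step cost? Counting starts at the starting minimum, in gas-phase electronic energy. The step asks for a climb of 12.3 kcal/mol to the saddle point. The barrier rests on a single initial conformer. Counted from the start, the final form is 24.7 kcal/mol lower. The same profile gives 37.0 kcal/mol for the reverse step. Electronic energies hold no zero-point energy, and a hydrogen moves in this step. The remaining steps of the cycle were not calculated.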